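Which bonds break, which bonds change, and what stands on each side of the step `Brc1ccc([C:6]2(c3ccc(Br)cc3)[N:2]=[N:8][CH2:1][S:7]2)cc1>>Brc1ccc([C-:6](c2ccc(Br)cc2)[S+:7]=[CH2:1])cc1.[N:2]#[N:8]`? The reactant `Brc1ccc([C:6]2(c3ccc(Br)cc3)[N:2]=[N:8][CH2:1][S:7]2)cc1` carries two para-bromophenyl groups on C6, while C1 is a methylene carbon with two hydrogens. The ring of this reactant holds five atoms: one sulfur, two nitrogens and two carbons. As drawn, from left to right, this step is a loss of dinitrogen from a 2,5-dihydro-1,3,4-thiadiazole to a reactive thiocarbonyl ylide, which goes on to a thiirane in the Barton-Kellogg olefination. The answer starts with the bonds that are gone. Two bonds break, C1-N8 and N2-C6, and each is a single bond from a ring carbon to a ring nitrogen. With these two bonds gone, the ring is open at both nitrogens, and N2 and N8 stand apart as the small product `[N:2]#[N:8]`. N8-N2, drawn as a double bond in the ring, rises to a triple bond in that product. The other product, `Brc1ccc([C-:6](c2ccc(Br)cc2)[S+:7]=[CH2:1])cc1`, is an open chain of C6, S7 and C1. C1-S7, a single bond in the reactant, rises to a double bond. No bond forms between two atoms that were unbonded in the reactant. In the open chain C6 is drawn with a formal negative charge. S7 carries the matching formal positive charge.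

The class is one in which one molecule becomes two; both reaction energies are taken between the separate, relaxed molecules of the two sides, the reactant side's energy being taken off the product side's; everything here is at B3LYP-D3(BJ)/def2-SVP in the gas phase, the geometries and harmonic frequencies too; each species counts as an ideal gas at 1 atm, 298.15 K. This step's reaction energy: 2.8 kcal/mol in electronic energy, -12.2 kcal/mol in free energy; the correction is -15.0 kcal/mol. By itself the entropy term is -12.1 kcal/mol: each of the two products has translation and rotation of its own, where the one reactant had a single share; the rest of the correction, -2.9 kcal/mol, is zero-point energy and thermal enthalpy. Whatever the class, over 8,144 computed steps in which one molecule becomes two, the largest with 24 non-hydrogen atoms, the middle one of the corrections is -15.1 kcal/mol; four in five stay between -17.1 kcal/mol and -13.3 kcal/mol; for a step whose class is not counted, that gives: electronic reaction energy less 15.1 kcal/mol, margin 2.0 kcal/mol. That margin comes from the steps counted, most of which lose a small molecule, and does not hold for every class: many steps that split a molecule take off about 18 kcal/mol. For the 31 steps counted in this class alone the correction has a median of -15.2 kcal/mol and spans -16.4 kcal/mol to -14.6 kcal/mol in four cases of five; this step lies inside that range. For a further step of the class: take 15.2 kcal/mol off its electronic reaction energy to obtain the one in free energy; margin 1.2 kcal/mol (how far that range reaches from its median); a margin here is on the correction alone, not on the reaction energy's own accuracy. Here the rule by the count of molecules yields -12.3 kcal/mol and the calculation -12.2 kcal/mol: a gap of 0.1 kcal/mol, inside that rule's margin of 2.0 kcal/mol. By the class's median, 2.8 kcal/mol less 15.2 kcal/mol, the estimate for this step is -12.4 kcal/mol: a gap of 0.2 kcal/mol to the computed -12.2 kcal/mol, inside the class's margin of 1.2 kcal/mol; here the coarser rule comes nearer. With the geometries unchanged, a better level, ωB97M-V/def2-TZVP, gives this step an electronic reaction energy of +0.3 kcal/mol.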